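`Cl[C:9]([CH:10]=[C:3]=[O:2])=[O:7].C[Si](C)(C)[C:1]#[CH:6]>>C[Si](C)(C)[c:1]1[c:3](=[O:2])[cH:10][c:9](Cl)[o:7][cH:6]1`

`Cl[C:9]([CH:10]=[C:3]=[O:2])=[O:7].Cl[C:1]#[CH:6]>>Cl[c:9]1[cH:10][c:3](=[O:2])[c:1](Cl)[cH:6][o:7]1`

The two reactions drawn here belong to one class: read from left to right, each is a [4+2] cycloaddition of an alpha-oxoketene with an alkyne to a 4H-pyran-4-one.

The trimethylsilyl member and the chloro member share one alpha-oxoketene, `Cl[C:9]([CH:10]=[C:3]=[O:2])=[O:7]`: a ketene unit of C10, C3 and O2, joined through C10 to the acid chloride carbon C9, which carries chlorine and the carbonyl oxygen O7. The reacting ends of this molecule are O7 and C3, the two ends of the four-atom chain O7, C9, C10, C3. The other reactant is a terminal alkyne, `C[Si](C)(C)[C:1]#[CH:6]` in the trimethylsilyl member and `Cl[C:1]#[CH:6]` in the chloro member; its two carbons are C1 and C6, and C6 bears hydrogen. In both members two bonds form, O7-C6 and C3-C1, and every pair of atoms bonded in the reactants stays bonded in the product. Along the chain, C9-C10 rises to a double bond, while O7-C9 and C10-C3 each drop to a single bond; C6-C1 goes from a triple to a double bond. The one group that is changed stands directly on C1, an atom that gains a bond: a trimethylsilyl group, bound through silicon, in the one member and a chlorine atom in the other. Each product is a six-membered ring holding one oxygen atom. The ring runs C1, C3, C10, C9, O7, C6, with O2 as the carbonyl oxygen on C3 and chlorine on C9.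

The two barriers have the same kind of zero: the separated molecules; no structure is optimised anew for the other kind of energy: geometries and harmonic frequencies are those of B3LYP-D3(BJ)/def2-SVP; which barrier is the lower is said only for gaps over 1.0 kcal/mol; every barrier below is computed at B3LYP-D3(BJ)/def2-SVP in the gas phase; for the free energies every molecule counts as an ideal gas at 1 atm and 298.15 K; from two separated molecules a barrier in free energy also counts the free motion that is lost when the two move as one at the saddle point, which the electronic energy leaves out.

In electronic energy the barrier is 12.5 kcal/mol for the trimethylsilyl member and 20.8 kcal/mol for the chloro member: the two lie 8.3 kcal/mol apart, and the trimethylsilyl member has the lower barrier.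

The trimethylsilyl member comes to a barrier of 25.4 kcal/mol in free energy, the chloro member to one of 32.1 kcal/mol, a gap of 6.7 kcal/mol with the trimethylsilyl member as the lower.

The change from electronic energy to free energy moves the trimethylsilyl member's barrier by +12.9 kcal/mol and the chloro member's by +11.3 kcal/mol; the gap between the two, counted as the chloro member's barrier less the trimethylsilyl member's, changes from +8.3 kcal/mol to +6.7 kcal/mol, by 1.6 kcal/mol.

With 299 pairs of 216 reactions of this class counted, the median size of a barrier's move is 12.7 kcal/mol, that of a gap's move 0.5 kcal/mol; 0.8 kcal/mol or less is the move of eight gaps in ten; 196 of the pairs have a gap that is called in electronic energy: in free energy the order is kept in 170 of these, turned round in none and too close to call in 26; this pair is one of those counted.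

For a further pair of this class, the gap in electronic energy stands for the gap in free energy, give or take 0.8 kcal/mol in eight cases of ten; a single barrier is another matter: its median move, 12.7 kcal/mol, is at least twice the gap's, 0.5 kcal/mol; none of these numbers says how accurate the harmonic treatment is.

For this pair the gap's move is 1.6 kcal/mol: beyond the 0.8 kcal/mol that covers eight cases of ten; and the order stands: the lower barrier is the trimethylsilyl member's in electronic energy and in free energy.

How often such an estimate holds was counted on some computed cases of the class; for further cases it may hold less often.

Outside that comparison, on the same geometries, the more reliable ωB97M-V/def2-TZVP gives electronic barriers of 20.0 kcal/mol for the trimethylsilyl member and 28.5 kcal/mol for the chloro member.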